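Two three-membered epoxide rings, each of two carbons and one oxygen, joined by a single carbon-carbon bond: that is the reactant in `C1O[C@H]1[C@@H:9]1[O:1][CH2:4]1>>C1O[C@H]1[CH2:9][O+:1]=[CH-:4]`. Its class: steps of two public data sets, computed anew, in which bonds between the same elements form, break and change their order in the same pattern.

The labels fall on one of the two rings, where O1 bridges C4 and C9. C4 is the methylene end of that ring: besides O1 and C9 it bears two hydrogens, H4 among them, and nothing else. C9 is the ring's other carbon. It bears one hydrogen, and its remaining bond runs to a carbon of the second ring. That neighbouring ring is the one substituent on the labelled ring; C4 and O1 carry no group of their own. The drawing marks C9 as a stereocentre, and also the carbon of the second ring bonded to it. Nothing enters or leaves in this step: reactant and product are drawn with the same atoms, and the second ring stands unchanged on both sides.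

Four bonds change. C4-H4 breaks and C9-H4 forms, which carries H4 across from C4 to C9. C4-C9 breaks, and the labelled ring opens. C4-O1 rises to a double bond. The product is `[CH-:4]=[O+:1][CH2:9][C@H]1CO1`: an open chain on the surviving ring, in which C9 is a methylene group with two hydrogens, bonded to that ring and to O1. O1 carries a formal positive charge. C4, at the end of the chain, bears one hydrogen and a formal negative charge.

Barriers from the minimum at the reactant end of the path, in electronic energy, in the gas phase, on geometries optimised at B3LYP-D3(BJ)/def2-SVP. 78.8 kcal/mol at M06-2X/def2-TZVP, 77.1 kcal/mol at ωB97M-V/def2-TZVP: this step's barrier moves by -1.7 kcal/mol between the two. In its class, 223 steps computed alike, the same change comes to -0.8 kcal/mol in the median and to between -2.2 kcal/mol and -0.2 kcal/mol in eight of ten: this step lies inside that span. Add the class's median to a barrier at M06-2X/def2-TZVP: in eight of ten or more of these steps the sum lay within 1.4 kcal/mol of the barrier at ωB97M-V/def2-TZVP; on a next step of the class allow for as much. For this step the sum is 78.0 kcal/mol and the barrier at ωB97M-V/def2-TZVP 77.1 kcal/mol: 0.9 kcal/mol apart, within the allowance; without the median added the miss is 1.7 kcal/mol; this step is one of the 223 steps counted.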